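`CC(=O)[C:1]#[N+:9][O-:6].CN(C)C(=O)[C:3]#[CH:2]`

Notes on the groups at the reacting atoms, as drawn. C1 of `CC(=O)[C:1]#[N+:9][O-:6]` bears an acetyl group, joined through its carbonyl carbon, and its other neighbour is N9. N9 has a formal plus charge, O6 has a formal minus charge, and neither of these two atoms bears any group. In `CN(C)C(=O)[C:3]#[CH:2]`, C3 bears a dimethylamide group, also joined through its carbonyl carbon, and C2 is the terminal alkyne carbon with just a hydrogen on it. Each molecule therefore has a carbonyl group directly on one carbon of its triple bond. The whole step as drawn: `CC(=O)[C:1]#[N+:9][O-:6].CN(C)C(=O)[C:3]#[CH:2]>>CC(=O)[c:1]1[n:9][o:6][c:3](C(=O)N(C)C)[cH:2]1`. The step drawn here, read from left to right, is a 1,3-dipolar cycloaddition of a nitrile oxide to an alkyne.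

Now my own account of the labels, read across the arrow. Two molecules go in and one comes out, and every atom of both stays in the product. Two new bonds appear. C1-C2 forms, joining the acetyl-bearing carbon of the nitrile oxide to the terminal alkyne carbon. O6-C3 forms, joining the oxygen to the amide-bearing alkyne carbon. No bond breaks as drawn. C1-N9 is drawn triple in the nitrile oxide and is a ring bond in the product, and C2-C3 likewise goes from the triple bond of the alkyne to a ring bond. N9-O6 is drawn single on both sides, and the two formal charges on its atoms are absent from the product.

The product is `CC(=O)[c:1]1[cH:2][c:3](C(=O)N(C)C)[o:6][n:9]1`, an isoxazole, with a five-membered ring that runs C1, N9, O6, C3, C2 and back to C1. The acetyl group is still on C1 and the dimethylamide group is still on C3, and C2 stands between those two carbons with its hydrogen. O6 now has N9 and C3 as its ring neighbours. Both carbonyl groups come through the step unchanged as drawn.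

At the saddle point, the reacting atoms C1, C2, C3, O6 and N9 form a ring of five atoms. How far have C1-C2 and O6-C3 come at that point, and where does this step stand among its like?

At B3LYP-D3(BJ)/def2-SVP in the gas phase: electronic energies, counted from the complex of the two partners; a bond's progress is the share made of its change in Wiberg bond order between the path's two ends. The barrier comes to 10.9 kcal/mol, the reaction energy to -76.3 kcal/mol. The saddle point in numbers: C1-C2 2.13 Å (bond order 0.27) and O6-C3 2.69 Å (bond order 0.12). There the two forming bonds have come 16% of their way on the mean; in its class, 118 steps computed alike, the median is 18% and eight of ten lie between 16% and 20%: this step lies at the lower edge of that span, within a point of its end. Of these steps the half with a reaction energy of -76.2 kcal/mol or under has its saddle points at a median of 17%, the other half at 19%: in this class the bonds have come less far at the saddle points of the more downhill steps; this step is of the more downhill half. Three classes computed alike, in the order of their median reaction energies, each with that median and with the median of how far the bonds have come at its saddle points: this step's class, 118 steps: -76.2 kcal/mol, 18%; a [2+2] cycloaddition of a ketene with a carbonyl compound to a beta-lactone, 342 steps: -30.7 kcal/mol, 34%; a [1,7]-sigmatropic hydrogen shift, 67 steps: -3.7 kcal/mol, 49%. On a next step of this step's class allow for 2 points to either side of the class's median: eight of ten or more of its steps lie within that; less far the more downhill that next step is.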